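`C[C:3](C)=[C:2](N)/[N:4]=[C:6](\C)N`

Two methyl groups sit on C3, an amino group sits on C2, and a methyl group and an amino group sit on C6, while N4 bears no hydrogen and stands between C2 and C6 in this open chain: `C[C:3](C)=[C:2](N)/[N:4]=[C:6](\C)N>>C[C:3]1(C)[C:2](N)=[N:4][C:6]1(C)N`. The steps classed with this one are steps that start from one molecule, taken from a public data set and computed anew; they share one pattern of bonds with it: a carbon-carbon bond forms, a carbon-nitrogen single bond becomes a double bond, a carbon-carbon double bond becomes a single bond and a carbon-nitrogen double bond becomes a single bond. The sorting looks at the changing bonds and at which of them share an atom, at nothing beyond in the molecule; the members hold up to 10 non-hydrogen atoms. The chain of the reactant runs C3, C2, N4, C6, with a double bond at each end, C2-C3 and C6-N4, and the single bond C2-N4 between them. C2 and C6 each carry two nitrogens, the amino nitrogen and N4, whereas C3 is bonded to carbons alone. Neither end of the chain, C3 or C6, bears a hydrogen. In the step the two ends join as the new bond C6-C3 forms. C2-C3 drops to a single bond, C2-N4 rises to a double bond, and C6-N4 drops to a single bond. At the saddle point the reacting atoms form a ring of four atoms. The product `C[C:6]1(N)[N:4]=[C:2](N)[C:3]1(C)C` holds a new four-membered ring of three carbons and one nitrogen, in which C3 and C6 are saturated carbons, the former now bearing two methyl groups, the latter a methyl group and an amino group, and the amino group on C2 now stands on the carbon of the ring's double bond to N4. Electronic energies in the gas phase, barriers from the minimum at the reactant end of the path; both levels on geometries from B3LYP-D3(BJ)/def2-SVP. -0.7 kcal/mol: by so much this step's barrier moves from B3LYP/def2-SVP, 33.2 kcal/mol, to B3LYP-D3(BJ)/def2-SVP, 32.5 kcal/mol. The 289 steps of its class computed alike show -0.3 kcal/mol in the median for that change, eight of ten between -0.8 kcal/mol and +0.1 kcal/mol: this step lies inside that span. In the median the class hardly moves, by -0.3 kcal/mol: what matters is the allowance; take the barrier at B3LYP/def2-SVP of a next step computed alike and add the median of its class; the barrier at B3LYP-D3(BJ)/def2-SVP should lie within 0.5 kcal/mol of that: the sum lay that near in eight of ten or more of the steps counted. Left as it stands, this step's 33.2 kcal/mol at B3LYP/def2-SVP lies 0.7 kcal/mol from its barrier at B3LYP-D3(BJ)/def2-SVP; adding the median gives 32.9 kcal/mol and leaves 0.4 kcal/mol: within the allowance. The 289 steps counted include this step.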